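`CC/[CH:5]=[N+:1](\C)[CH2-:6].C/[CH:2]=[CH:9]\CC#N`

Five atoms make up the ring in which the bonds change: C5, N1 and C6 of `CC/[CH:5]=[N+:1](\C)[CH2-:6]`, and C2 and C9 of `C/[CH:2]=[CH:9]\CC#N`. The ethyl member runs as `CC/[CH:5]=[N+:1](\C)[CH2-:6].C/[CH:2]=[CH:9]\CC#N>>CC[C@@H:5]1[N:1](C)[CH2:6][C@H:2](C)[C@@H:9]1CC#N`. Reading the drawing, C5-C9 forms and C6-C2 forms, while C5-N1 drops to a single bond and C9-C2 drops to a single bond. The vinyl member keeps `C/[CH:2]=[CH:9]\CC#N` and swaps the ethyl group on C5 for a vinyl group, giving `C=C/[CH:5]=[N+:1](\C)[CH2-:6]`. C5 gains a bond in the step, so the change sits on a reacting atom itself.

What has to be known? How high is the barrier in each member? Does the new group touch only C5-C9, the bond at its own carbon, or does C6-C2 show a change too? An energy needs a stated convention: the setting, unless another is named: electronic energy, ωB97M-V/def2-TZVP//B3LYP-D3(BJ)/def2-SVP, the gas phase, with a barrier measured from the separated molecules. In the calculation, from the ethyl member to the vinyl member the barrier in electronic energy above the separated molecules at ωB97M-V/def2-TZVP//B3LYP-D3(BJ)/def2-SVP in the gas phase goes up by 2.4 kcal/mol, from -3.9 kcal/mol to -1.5 kcal/mol.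

A barrier is one number for the whole step. What has to be known next is the state of each new bond at each transition state, in length and in bond order, and the second of these needs a definition: the bond orders are of Wiberg's kind, in the IAO basis, at B3LYP-D3(BJ)/def2-SVP.

Start with C5-C9, the new bond at the carbon that carries the changed group. How long is it in each member? The optimised structures show that C5-C9 at the transition state of the vinyl member, 2.54 Å, is shorter than that bond at the transition state of the ethyl member, 2.59 Å. Has its bond order moved on as well? The share of its change in bond order that C5-C9 has made at the transition state of the ethyl member, 19%, and that at the transition state of the vinyl member, 23%, are about the same.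

Then C6-C2, the new bond at C6, which is joined to C5 through N1. The same two questions apply. Computed at the saddle points, C6-C2 at the transition state of the vinyl member, 2.28 Å, is shorter than that bond at the transition state of the ethyl member, 2.45 Å. For its bond order, the share of its change in bond order that C6-C2 has made at the transition state of the ethyl member, 22%, is smaller than that at the transition state of the vinyl member, 32%.

Each member's own pair of bonds still needs a look. At the transition state of the ethyl member, C6-C2 and C5-C9 are about equally far along, and C6-C2 at the transition state of the ethyl member, 2.45 Å, is shorter than C5-C9, 2.59 Å. Turning to the vinyl member, C6-C2 at the transition state of the vinyl member, 2.28 Å, is shorter than C5-C9, 2.54 Å.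

Where on the path do these structures lie? The transition state is early in both members. And where does each member end? The calculation's answer is that the reaction energy in electronic energy between the separate, relaxed molecules of the two sides at ωB97M-V/def2-TZVP//B3LYP-D3(BJ)/def2-SVP in the gas phase for the ethyl member, -77.5 kcal/mol, is lower than that for the vinyl member, -69.9 kcal/mol.

Does the C6-C2 distance go along with the barrier in this pair?

In this pair the lower barrier in electronic energy above the separated molecules at ωB97M-V/def2-TZVP//B3LYP-D3(BJ)/def2-SVP in the gas phase goes with the longer C6-C2 distance at the transition state.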